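How far along its path does the saddle point of this step lie, and does the step go with its class?

Let us begin with the drawing and read off what sits on and next to the reacting atoms: `COC(=O)O[C:5]1=[C:1](OC)[CH2:8][O:7][C:9](=O)[CH2:3]1>>COC(=O)O[C:5]([C:1](OC)=[CH2:8])=[CH2:3].O=[C:9]=[O:7]`. On the left stands one molecule with one ring. C5 carries a methyl carbonate group, bound through an oxygen atom, and C1 carries a methoxy group. These two carbons are joined by the ring's double bond. Beside C1 lies C8, a methylene carbon with two hydrogens, bound to the ring oxygen O7. Beside C5 lies C3, also a methylene carbon with two hydrogens, bound to C9. C9 is the carbonyl carbon of the ring: it holds an exocyclic oxygen by a double bond and is bound to O7 as well. Walk round and you pass C5, C1, C8, O7, C9 and C3, a ring of six atoms. On the right stand two molecules, and the ring is gone.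

As drawn, from left to right, this step is a retro-hetero-Diels-Alder loss of carbon dioxide from a 3,6-dihydro-2-pyranone to a diene.

Now follow the atoms from left to right. C3-C9 breaks, and C8-O7 breaks. These two cuts set free the piece made of C9, O7 and the exocyclic oxygen. O7-C9 rises to a double bond, and that piece leaves as carbon dioxide, `O=[C:9]=[O:7]`, with two double bonds on C9. The four carbons that remain form a chain: C3, C5, C1, C8. In this chain C3-C5 rises to a double bond, C1-C8 rises to a double bond, and C5-C1 drops to a single bond. The result is the diene `[CH2:8]=[C:1](OC)[C:5](=[CH2:3])OC(=O)OC`. Its two ends are the methylene carbons C3 and C8, and its two inner carbons are the ones that bear the substituents: the methyl carbonate group remains on C5 and the methoxy group remains on C1. No bond to either group changes as drawn. Count what happens: two bonds break, and the other four bonds keep their atoms and change their order. All six lie in the ring as drawn on the left. Of these six, C3-C9 and C8-O7 are the two breaking bonds to watch along the path.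

A bond's progress is the share made of its change in Wiberg bond order from end to end of the path; the energies, electronic, in the gas phase, at B3LYP-D3(BJ)/def2-SVP, count from the minimum at the reactant end of the path. The barrier comes to 39.0 kcal/mol, the reaction energy to -7.7 kcal/mol. The saddle point in numbers: C3-C9 1.73 Å (bond order 0.66) and C8-O7 2.15 Å (bond order 0.31). There the two breaking bonds have come 49% of their way on the mean; in its class, 409 steps computed alike, the median is 53% and eight of ten lie between 50% and 56%: this step lies at the lower edge of that span, within a point of its end. Halved at the median of their reaction energies, -0.4 kcal/mol, these steps show a median of 53% at the saddle points of the half with the lower reaction energies and of 54% in the other half: within a point of each other: in this class the two halves do not part; this step is of the half with the lower reaction energies. Taken class by class, 87 classes computed alike: the classes' saddle points lie at a median of 27% in the third with the most downhill median reaction energies (-107.9 kcal/mol to -31.5 kcal/mol), 39% in the middle third, 51% in the third at the uphill end (-9.5 kcal/mol to +39.7 kcal/mol); this step's class, at -0.4 kcal/mol, belongs to the last third; for related steps textbooks know this direction, the more downhill the earlier the saddle point, as the Hammond postulate. In 0 of every 100 steps of this step's class the bond that stands in C3-C9's place is further along at the saddle point than the one in C8-O7's, in 100 the other way round; in 0 the two are level or no call can be made; in this step C8-O7 is the further along. A next step of this step's class has 3 points to allow for around the class's median: eight of ten or more of its steps keep within that.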